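The bonds that have to be made and broken are read off the labelled reaction `COC[C:1](=[O:10])[CH:2]=[C:6]=[O:4].C[C:9]#[CH:5]>>COC[c:1]1[o:10][c:9](C)[cH:5][c:6](=[O:4])[cH:2]1`. As drawn, from left to right, this step is a [4+2] cycloaddition of an alpha-oxoketene with an alkyne to a 4H-pyran-4-one. The ketene carries a methoxymethyl group on the keto carbon C1, whose oxygen is O10; C1 is joined to C2, a carbon with one hydrogen, and C2 to the ketene carbon C6, which bears O4. The alkyne is propyne, with a hydrogen on its terminal carbon C5 and a methyl group on C9. Two bonds form: O10-C9, from the keto oxygen to the methyl-bearing alkyne carbon, and C6-C5, from the ketene carbon to the terminal alkyne carbon. No bond breaks outright. With localised bonds drawn in the product, O10-C1 drops to a single bond, C1-C2 rises to a double bond and C2-C6 drops to a single bond, while C9-C5, a triple bond in propyne, becomes a double bond. The product ring has six atoms, O10, C9, C5, C6, C2 and C1, with O4 as the carbonyl oxygen on C6. One level serves throughout, B3LYP-D3(BJ)/def2-SVP, and the energies are electronic; barriers are heights above the separated molecules; the structures are the gas-phase ones throughout, and a solvent model is laid on them in single-point calculations. This step's barrier is 14.4 kcal/mol in the gas phase and 17.4 kcal/mol in a conductor-like polarizable continuum model of acetonitrile: the change of medium shifts the barrier by +3.0 kcal/mol. In the class as counted, 277 steps, the median shift of the barrier is +2.6 kcal/mol; eight of ten lie between +1.4 kcal/mol and +3.3 kcal/mol; this step, itself counted, lies within that span. When a further step of the class is taken up, add 2.6 kcal/mol to its barrier in the gas phase to estimate the one in the conductor-like model of acetonitrile; the margin that goes with the estimate is 1.2 kcal/mol (so far does the span reach from its median); what the margin covers is the shift's spread among the counted steps, not a model's error. Worked through for this step, 14.4 kcal/mol plus 2.6 kcal/mol equals 17.0 kcal/mol; computed in the conductor-like model of acetonitrile, the barrier is 17.4 kcal/mol, so that 0.4 kcal/mol lies between the two, inside the margin; had nothing been added, 3.0 kcal/mol would lie between the two.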